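`C[C:6](=[O:1])[CH:9]=[C:4]=[O:8].[CH2:2]=[O:5]>>C[C:6]1=[CH:9][C:4](=[O:8])[O:5][CH2:2][O:1]1`

`C[C:6](=[O:1])[CH:9]=[C:4]=[O:8].CC(C)[CH:2]=[O:5]>>CC(C)[C@H:2]1[O:1][C:6](C)=[CH:9][C:4](=[O:8])[O:5]1`

As drawn, from left to right, either reaction is a [4+2] cycloaddition of an alpha-oxoketene with a carbonyl compound to a 1,3-dioxin-4-one.

The single change between the two structures lies on C2: one of the two hydrogens that C2 carries in the hydrogen member is replaced by an isopropyl group in the isopropyl member. The partner is thus formaldehyde in the hydrogen member and isobutyraldehyde in the isopropyl member; C2 is the carbonyl carbon of each, and O5 its oxygen. The other molecule is the same in both: a ketene with an acetyl group on it. C6 is the acetyl carbonyl carbon, bearing O1 and a methyl group; C9 is the ketene carbon bearing hydrogen; C4 is the central ketene carbon, with O8 as its oxygen. In both reactions two bonds form, O1-C2 and C4-O5, and no two bonded atoms are separated. C2-O5, O1-C6 and C9-C4 each drop to a single bond, and C6-C9 rises to a double bond. The changed group sits directly on C2, an atom of the new bond to O1. Each product is a six-membered ring with one carbon-carbon double bond. In it, C2 stands between O1 and O5, C6 bears the methyl group, and C4 bears O8 as a carbonyl oxygen. In the product of the isopropyl member, C2 is a stereocentre, drawn as one enantiomer.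

A gap is called only where it is larger than 1.0 kcal/mol; every barrier below is an electronic energy in the gas phase; the geometries come from B3LYP-D3(BJ)/def2-SVP for both levels; the two barriers have one kind of zero: the separated molecules.

For the hydrogen member the barrier at M06-2X/def2-TZVP is 3.6 kcal/mol, for the isopropyl member it is 4.7 kcal/mol; between the two lies a gap of 1.1 kcal/mol, the hydrogen member being the lower.

At ωB97M-V/def2-TZVP, the hydrogen member has a barrier of 2.7 kcal/mol and the isopropyl member one of 3.5 kcal/mol, a gap of 0.8 kcal/mol: too close to call.

The hydrogen member's barrier moves by -0.9 kcal/mol from M06-2X/def2-TZVP to ωB97M-V/def2-TZVP, the isopropyl member's by -1.2 kcal/mol: the gap (the isopropyl member's barrier less the hydrogen member's) goes from +1.1 kcal/mol to +0.8 kcal/mol and so moves by 0.3 kcal/mol.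

Taking the counted pairs of the class together, 628 pairs of 377 reactions, the sizes of the moves have these medians: 1.3 kcal/mol for a barrier, 0.3 kcal/mol for a gap; for eight of ten gaps the move is 0.6 kcal/mol or less; where the gap is called at M06-2X/def2-TZVP, in 302 pairs, the order holds at ωB97M-V/def2-TZVP in 245, turns in none and is too close to call in 57; this pair is among those counted.

Turning to a further pair of the class, what the gap is at M06-2X/def2-TZVP serves as the estimate at ωB97M-V/def2-TZVP, and 0.6 kcal/mol is what eight of ten keep within; the barriers themselves move at least twice as far: 1.3 kcal/mol in the median against 0.3 kcal/mol; none of these numbers says how accurate either level is.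

With 0.3 kcal/mol, the move of this pair's gap lies within the 0.6 kcal/mol that eight of ten keep; and the order that is called at M06-2X/def2-TZVP cannot be called at ωB97M-V/def2-TZVP.

How often such an estimate holds was counted on some computed cases of the class; for further cases it may hold less often.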